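`[BH3-:6][NH3+:3].CC/[CH:4]=[N:1]/C`

What is the barrier for the transfer of H6 and H3 from `[BH3-:6][NH3+:3]` to `CC/[CH:4]=[N:1]/C`, and which different numbers can that one word stand for?

In `[BH3-:6][NH3+:3]` the boron B6 bears H6 and two further hydrogens, and the nitrogen N3 bears H3 and two further hydrogens. In `CC/[CH:4]=[N:1]/C` the carbon C4 bears an ethyl group and one hydrogen, and the nitrogen N1 bears a methyl group. Two bonds form, H3-N1 and H6-C4, and two break, H3-N3 and B6-H6. C4-N1 drops to a single bond. The products are `BN` and `CCCNC`.

From these structures the forecaster expected the hydrogen on boron, with its negative character, to move to the electrophilic C4. It expected the hydrogen on nitrogen, with its positive character, to move to the basic N1. The ethyl group should slightly raise the barrier for hydride attack, and the methyl group should help the proton transfer. The forecaster reasoned that protonation of N1 during the transfer would pull the hydride across. It thought the barrier should lie below that of a pure hydride transfer to a neutral imine. It expected the change on the boron-nitrogen side to be mildly downhill in electronic energy and the addition of two hydrogens to the imine to be clearly downhill, and it reasoned that the two contributions would add up to an exothermic step.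

Energies are given in electronic energy at ωB97M-V/def2-TZVP//B3LYP-D3(BJ)/def2-SVP in the gas phase, unless something else is named, and a barrier is counted from the separated molecules. The step has a barrier of 12.7 kcal/mol in electronic energy above the separated molecules at ωB97M-V/def2-TZVP//B3LYP-D3(BJ)/def2-SVP in the gas phase. The blind forecast of 23.0 kcal/mol for the barrier in electronic energy above the separated molecules at ωB97M-V/def2-TZVP//B3LYP-D3(BJ)/def2-SVP in the gas phase came out 10.3 kcal/mol too high. Across the whole step the calculation finds a -26.6 kcal/mol reaction energy in electronic energy between the separate, relaxed molecules of the two sides at ωB97M-V/def2-TZVP//B3LYP-D3(BJ)/def2-SVP in the gas phase. For the overall energy change, the blind forecast of -24.0 kcal/mol for the reaction energy in electronic energy between the separate, relaxed molecules of the two sides at ωB97M-V/def2-TZVP//B3LYP-D3(BJ)/def2-SVP in the gas phase came out 2.6 kcal/mol too high.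

The same saddle point carries other numbers in other kinds of energy. The next kind in the series gives a barrier of 11.4 kcal/mol in electronic energy with zero-point energy above the separated molecules at ωB97M-V/def2-TZVP//B3LYP-D3(BJ)/def2-SVP in the gas phase. The enthalpy of activation is the enthalpy of the saddle point minus that of the separated molecules, which is the heat taken up at constant pressure in reaching the saddle point. Its value is a barrier of 10.5 kcal/mol in enthalpy above the separated molecules at ωB97M-V/def2-TZVP//B3LYP-D3(BJ)/def2-SVP in the gas phase. The step then has a barrier of 22.3 kcal/mol in free energy (harmonic, 1 atm) above the separated molecules at ωB97M-V/def2-TZVP//B3LYP-D3(BJ)/def2-SVP in the gas phase. The treatment of low modes gives a barrier of 22.7 kcal/mol in free energy (low modes after Grimme, 1 atm) above the separated molecules at ωB97M-V/def2-TZVP//B3LYP-D3(BJ)/def2-SVP in the gas phase. The change of standard state gives a barrier of 20.5 kcal/mol in free energy (harmonic, 1 M) above the separated molecules at ωB97M-V/def2-TZVP//B3LYP-D3(BJ)/def2-SVP in the gas phase. With both refinements in place, the step has a barrier of 20.8 kcal/mol in free energy (low modes after Grimme, 1 M) above the separated molecules at ωB97M-V/def2-TZVP//B3LYP-D3(BJ)/def2-SVP in the gas phase.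

The level of theory is the remaining variable. With the saddle point and the minima on both sides kept as optimised at B3LYP-D3(BJ)/def2-SVP, the barrier in electronic energy above the separated molecules in the gas phase comes to 5.6 kcal/mol at B3LYP-D3(BJ)/def2-SVP, 11.0 kcal/mol at M06-2X/def2-TZVP, 10.2 kcal/mol at ωB97X-D/6-311+G(d,p), 7.5 kcal/mol at ωB97X-D/def2-SVP and 12.7 kcal/mol at ωB97M-V/def2-TZVP. Taking these in turn, set against B3LYP-D3(BJ)/def2-SVP, M06-2X/def2-TZVP//B3LYP-D3(BJ)/def2-SVP raises the barrier, counted from the separated molecules, by 5.4 kcal/mol, both in electronic energy in the gas phase. Next, set against B3LYP-D3(BJ)/def2-SVP, ωB97X-D/6-311+G(d,p)//B3LYP-D3(BJ)/def2-SVP raises the barrier, counted from the separated molecules, by 4.6 kcal/mol, both in electronic energy in the gas phase. Finally, set against B3LYP-D3(BJ)/def2-SVP, ωB97X-D/def2-SVP//B3LYP-D3(BJ)/def2-SVP raises the barrier, counted from the separated molecules, by 2.0 kcal/mol, both in electronic energy in the gas phase.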